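`C[C@@:1]12CC[C@@H:2]([CH:8]=[N:3]1)[N:4]=[N:5]2>>C[C:1]1=[N:3][CH:8]=[CH:2]CC1.[N:4]#[N:5]`

`C[C@@:1]12C[C@@H]([N+](=O)[O-])[C@@H:2]([CH:8]=[N:3]1)[N:4]=[N:5]2>>C[C:1]1=[N:3][CH:8]=[CH:2][C@H]([N+](=O)[O-])C1.[N:4]#[N:5]`

The pair shown is made of two reactions of a single class: each time, from left to right as drawn, a retro-Diels-Alder loss of dinitrogen from the bridged adduct of an azine and an alkene or allene.

The two reactions differ at one ring carbon: where the hydrogen member carries a hydrogen atom, the nitro member carries a nitro group. The left-hand side of each member is one bridged bicyclic molecule. Its bridgehead atoms are C1, which bears a methyl group, and C2. Three two-atom bridges join them: N5 and N4, N3 and C8, and a pair of saturated ring carbons. The right-hand side of each member is two molecules, a six-membered ring and dinitrogen. Dinitrogen is made of N4 and N5. C1-N5 and N4-C2 break and are absent from the right-hand side. C1-N3 rises to a double bond, and so does C2-C8. C8-N3 drops to a single bond. N5-N4, a double bond on the left, is a triple bond on the right. In the nitro member, the group stands on the saturated carbon bonded directly to C2, on both sides of the reaction. That carbon is therefore next to an atom whose bonds change, and none of its own bonds is on the list of those that change.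

In the solvent model no structure is relaxed again: reactants and products stand as optimised in the gas phase; lower means more negative or less positive, and a lower member is named only where the two differ by more than 1.0 kcal/mol; the reaction energies compared are electronic ones, from the single level B3LYP-D3(BJ)/def2-SVP; either member's reaction energy is a difference between the separate, relaxed molecules of the two sides: right-hand side less left-hand side.

Taken in the gas phase, the reaction energy is -31.6 kcal/mol in the hydrogen member's case and -34.9 kcal/mol in the nitro member's, so that the nitro member lies 3.3 kcal/mol lower.

For the reaction energy in a conductor-like polarizable continuum model of acetonitrile the calculation returns -29.0 kcal/mol for the hydrogen member and -33.4 kcal/mol for the nitro member, so that the nitro member lies 4.4 kcal/mol lower.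

The difference, the nitro member's reaction energy less the hydrogen member's, is what a formal exchange would cost or give: the nitro member's reaction forwards together with the hydrogen member's backwards.

The shifts from the gas phase to the conductor-like model of acetonitrile are +2.6 kcal/mol (the hydrogen member) and +1.5 kcal/mol (the nitro member); the difference between the two changes by 1.1 kcal/mol, from -3.3 kcal/mol to -4.4 kcal/mol.

Within the class (416 counted pairs from 385 reactions), the median shift of a reaction energy is 2.4 kcal/mol in size, the median change of a difference 0.3 kcal/mol; eight in ten differences change by 0.7 kcal/mol or less; a lower member is named in the gas phase in 191 pairs; in the conductor-like model of acetonitrile that member stays lower in 157, gives way in none, and the call is too close in 34; this pair was itself counted for the class.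

If a further pair from the class is to be judged, no correction is applied: the difference in the gas phase is taken over in the conductor-like model of acetonitrile, and eight times out of ten that misses by 0.7 kcal/mol or less; of the 191 ranked pairs the ranking survives in 157; one reaction energy alone shifts by 2.4 kcal/mol in the median, at least double the 0.3 kcal/mol of a difference; the accuracy of the continuum model is not what these counts test.

This pair's own difference changes by 1.1 kcal/mol between the two settings, outside the rule's 0.7 kcal/mol; in the gas phase as in the conductor-like model of acetonitrile, the lower reaction energy belongs to the nitro member.

How often such an estimate holds was counted on some computed cases of the class; for further cases it may hold less often.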